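What can be read off the drawing before any energy is asked for? The diene `Cl[C:2]1=[CH:6][CH:5]=[CH:1]C1` is a five-membered ring whose diene carbons are C2, C6, C5 and C1, and chlorine sits on the end carbon C2. The alkene `[CH2:3]=[CH:9]C(N)=O` carries a primary amide group on C9, while C3 is a bare methylene end. In the product `NC(=O)[C@H:9]1[CH2:3][C@H:1]2[CH:5]=[CH:6][C@:2]1(Cl)C2` C2-C9 forms and C1-C3 forms, so the chlorinated carbon ends up joined to the amide-bearing one. C2-C6 drops to a single bond, C5-C1 drops to a single bond, C9-C3 drops to a single bond, and C6-C5 rises to a double bond. The reacting atoms form a ring of six at the endo transition state.

How high would one put the climb from this alone? The forecaster reasoned that the amide group would make the alkene a somewhat activated partner. It reasoned that chlorine should change the diene hardly at all, and that joining the two substituted carbons should add something to the barrier. For the reaction energy, the forecaster argued that trading two pi bonds for two sigma bonds should release much energy, and that the new cage and the chlorine's lost conjugation should take some of it back.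

A number needs its convention stated beforehand: barriers are counted from the separated molecules; unless something else is named they are given in electronic energy, in the gas phase, at ωB97M-V/def2-TZVP//B3LYP-D3(BJ)/def2-SVP. For this saddle point the calculation gives a barrier in electronic energy above the separated molecules at ωB97M-V/def2-TZVP//B3LYP-D3(BJ)/def2-SVP in the gas phase that comes to 11.7 kcal/mol. The blind forecast of 17.5 kcal/mol for the barrier in electronic energy above the separated molecules at ωB97M-V/def2-TZVP//B3LYP-D3(BJ)/def2-SVP in the gas phase came out 5.8 kcal/mol too high. On the balance between the two sides, the blind forecast of -27.0 kcal/mol for the reaction energy in electronic energy between the separate, relaxed molecules of the two sides at ωB97M-V/def2-TZVP//B3LYP-D3(BJ)/def2-SVP in the gas phase came out 6.3 kcal/mol too high.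

Which other numbers can the same saddle point carry? Zero-point energy is the vibrational energy that a molecule keeps even in its lowest state. With that term included, going from electronic energy to electronic energy with zero-point energy at B3LYP-D3(BJ)/def2-SVP in the gas phase raises the barrier, counted from the separated molecules, by 2.2 kcal/mol. For the thermal step, going from electronic energy to enthalpy at B3LYP-D3(BJ)/def2-SVP in the gas phase raises the barrier, counted from the separated molecules, by 1.2 kcal/mol. What does the free energy say? The optimised structures and their frequencies lead to a barrier in free energy (harmonic, 1 atm) above the separated molecules at ωB97M-V/def2-TZVP//B3LYP-D3(BJ)/def2-SVP in the gas phase that comes to 27.6 kcal/mol. Treating the low modes differently leaves a barrier in free energy (low modes after Grimme, 1 atm) above the separated molecules at ωB97M-V/def2-TZVP//B3LYP-D3(BJ)/def2-SVP in the gas phase that comes to 27.9 kcal/mol. Changing the standard state as well yields a barrier in free energy (low modes after Grimme, 1 M) above the separated molecules at ωB97M-V/def2-TZVP//B3LYP-D3(BJ)/def2-SVP in the gas phase that comes to 26.0 kcal/mol.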